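Here is the drawing, and what I read off it is what sits on each carbon that has to react: `C/[N+:6]([CH2-:2])=[CH:9]\C#N.CS[C:8]#[CH:1]>>CS[C:8]1=[CH:1][C@H:9](C#N)[N:6](C)[CH2:2]1`. In the ylide, the central atom is a nitrogen, N6, which carries a methyl group and the formal plus charge. Its two carbon neighbours in the reacting unit are C2 and C9. C2 is a bare methylene end with two hydrogens and the formal minus charge. C9 has one hydrogen and a cyano group, and it is joined to N6 by a double bond. The partner is a small alkyne with a methylthio group. That group is attached through its sulfur to C8, and C1, the other alkyne carbon, carries one hydrogen. Each partner therefore has a bare end and an end with a group on it: C2 and C1 are the bare ends, C9 and C8 the ends with groups.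

As drawn, from left to right, this step is a 1,3-dipolar cycloaddition of an azomethine ylide to an alkyne.

Now the bookkeeping of the bonds. C9-C1 forms, so the carbon with the cyano group is joined to the alkyne carbon with the hydrogen. C2-C8 forms as well, so the methylene end is joined to the carbon with the methylthio group. Two new bonds form, and both join carbon to carbon. C1-C8 is a triple bond in the alkyne and a double bond in the product. The formal charges on N6 and C2 are gone in the product, where N6 is a neutral nitrogen with three single bonds: to C2, to C9 and to its methyl group.

The product holds a five-membered ring with one nitrogen and four carbons. The methylthio group stays on C8, now a carbon of the ring double bond, and C1, the other carbon of that double bond, keeps its one hydrogen. The cyano group stays on C9, which stands between N6 and C1. C9 now has four different neighbours and is drawn with one definite configuration, so the product has a stereocentre there. C2 is now a ring methylene between N6 and C8.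

How far a bond has come means the share that it has made of its change in Wiberg bond order between the path's two ends; energies are electronic, at B3LYP-D3(BJ)/def2-SVP, in the gas phase, counted from the complex of the two partners. This step's barrier is 4.1 kcal/mol and its reaction energy -64.1 kcal/mol. At the saddle point C9-C1 measures 2.42 Å (bond order 0.22) and C2-C8 measures 2.46 Å (bond order 0.21). At the saddle point the two forming bonds have come 21% of their way on the mean; its class, 123 steps computed alike, has a median of 21%, with eight of ten from 15% to 23%: this step lies inside that span. Up to a reaction energy of -67.2 kcal/mol, their median, these steps make up the more downhill half, with saddle points at a median of 19%; the other half at 22%: in this class the bonds have come less far at the saddle points of the more downhill steps; this step is of the less downhill half. Three classes, computed alike and ordered by their median reaction energies, each with that median and, behind it, the median of how far the bonds have come at its saddle points: this step's class, 123 steps: -67.2 kcal/mol, 21%; a four-electron ring opening of a 2H-oxete, 209 steps: -27.6 kcal/mol, 48%; a [1,5]-sigmatropic hydrogen shift, 508 steps: -3.4 kcal/mol, 49%.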